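Which bonds have to change in `C[c:10]1[n:6][n:2][cH:8][n:7][n:1]1.C1CC([CH:9]=[CH2:3])C1>>C[C@@:10]12[N:6]=[N:2][C@@H:8]([N:7]=[N:1]1)[CH2:3][C@H:9]2C1CCC1`, and how high is the barrier for that change?

Let us begin with the bonds and take them one at a time. C10-C9 and C8-C3 form, and those are the two new bonds of this step. No bond breaks outright. The other seven bonds on our account already exist and only change their order. On the alkene side, C9-C3 drops to a single bond. On the ring side, C10-N1, C10-N6, N7-C8 and N2-C8 each drop to a single bond, while N1-N7 and N6-N2 each rise to a double bond.

Now look at what each partner brings. The tetrazine `C[c:10]1[n:6][n:2][cH:8][n:7][n:1]1` is a six-membered ring of four nitrogens and two carbons. C10 carries the methyl group and C8 carries a hydrogen. These two carbons stand opposite each other, with N6 and N2 on one side of the ring and N1 and N7 on the other. The second partner, `[CH2:3]=[CH:9]C1CCC1`, has a double bond between the methylene end C3 and C9, and C9 also carries the cyclobutyl ring. None of the bonds of that cyclobutyl ring changes, and neither does the bond to the methyl group.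

Follow the atoms through to the product `C[C@:10]12[N:6]=[N:2][C@H:8]([CH2:3][C@H:9]1C1CCC1)[N:7]=[N:1]2`. The carbon with the cyclobutyl ring, C9, is bonded to the carbon with the methyl group, C10, and the methylene end C3 is bonded to the carbon with the hydrogen, C8. C10 and C8 are now bridgeheads, linked by three bridges of two atoms each: N6 and N2, N1 and N7, and C9 and C3. All four nitrogens are still in the structure.

Each number in a solvent rests on single points at the gas-phase geometries, in electronic energy at B3LYP-D3(BJ)/def2-SVP, and is set against the gas phase; the barrier is counted from the complex of the two partners; up to 0.5 kcal/mol counts as about the same.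

The calculation finds a barrier of 15.6 kcal/mol in the gas phase for these bond changes.

In the conductor-like model acetonitrile lowers the barrier by 2.1 kcal/mol and toluene lowers it by 1.1 kcal/mol.

In SMD acetonitrile lowers the barrier by 1.0 kcal/mol and toluene raises it by 0.8 kcal/mol.

The two continuum models part most for toluene: SMD gives a barrier 1.9 kcal/mol higher than the conductor-like model.

The charges are IAO charges.

The labelled atoms are the ring carbons C10 and C8, the ring nitrogens N1, N2, N6 and N7, and the alkene carbons C9 and C3: at them C10-C9 and C8-C3 form, C9-C3, C10-N1, C10-N6, N7-C8 and N2-C8 drop to a single bond, and N1-N7 and N6-N2 rise to a double bond.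

The labelled atoms bear about as much charge, whatever its sign, at the transition state as at the reactant end of the path.

Take 100 steps computed alike whose labelled atoms bear about as much charge, signs aside, at the transition state: acetonitrile in the conductor-like model lowers the barrier in 54 of them, leaves it about the same in 33 and raises it in 13; this step is among the 54 with the lower barrier; in SMD acetonitrile lowers this step's barrier.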